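In `CC(C)c1cc[c:6]([O:9][C:4](C)=[S:5])cc1>>CC(C)c1cc[c:6]([S:5][C:4](C)=[O:9])cc1`, C6-S5 forms and C6-O9 breaks. The step drawn here, read from left to right, is a 1,3 shift of an aryl group from oxygen to sulfur in O-aryl thiono compounds. On the left, the ring carbon C6 carries O9, and O9 is joined to C4, which bears a methyl group and is doubly bonded to S5. On the right, C6 carries S5, and S5 is joined to C4, which bears the methyl group and is doubly bonded to O9. In the same step, O9-C4 rises to a double bond and C4-S5 drops to a single bond. The isopropyl group stands opposite on the ring and takes part in none of these changes. Between the two structures stands a saddle point, and its barrier can be quoted as several numbers. How high does the saddle point stand? What number does each kind of energy assign to it? From which minimum is the count taken?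

What follows is electronic energy at ωB97M-V/def2-TZVP on geometries from B3LYP-D3(BJ)/def2-SVP in the gas phase, with each barrier counted from the reactant at its lowest located minimum, wherever nothing else is named. The saddle point of this step stands at a barrier of 44.7 kcal/mol above the reactant at its lowest located minimum, in electronic energy at ωB97M-V/def2-TZVP//B3LYP-D3(BJ)/def2-SVP in the gas phase. Zero-point energy is the next kind to consider. Going from electronic energy to electronic energy with zero-point energy at B3LYP-D3(BJ)/def2-SVP in the gas phase lowers the barrier, counted from the reactant at its lowest located minimum, by 1.8 kcal/mol. The calculation then arrives at a barrier of 42.9 kcal/mol above the reactant at its lowest located minimum, in electronic energy with zero-point energy at ωB97M-V/def2-TZVP//B3LYP-D3(BJ)/def2-SVP in the gas phase. Going from electronic energy to enthalpy at B3LYP-D3(BJ)/def2-SVP in the gas phase lowers the barrier, counted from the reactant at its lowest located minimum, by 1.8 kcal/mol, and the saddle point stands at a barrier of 42.9 kcal/mol above the reactant at its lowest located minimum, in enthalpy at ωB97M-V/def2-TZVP//B3LYP-D3(BJ)/def2-SVP in the gas phase. Free energy is the next kind, with all modes treated as harmonic. Going from electronic energy to free energy (harmonic, 1 atm) at B3LYP-D3(BJ)/def2-SVP in the gas phase lowers the barrier, counted from the reactant at its lowest located minimum, by 1.2 kcal/mol, and the count comes to a barrier of 43.5 kcal/mol above the reactant at its lowest located minimum, in free energy (harmonic, 1 atm) at ωB97M-V/def2-TZVP//B3LYP-D3(BJ)/def2-SVP in the gas phase. The treatment of the low modes is the next thing to vary. Going from electronic energy to free energy (low modes after Grimme, 1 atm) at B3LYP-D3(BJ)/def2-SVP in the gas phase lowers the barrier, counted from the reactant at its lowest located minimum, by 1.6 kcal/mol, and the count comes to a barrier of 43.1 kcal/mol above the reactant at its lowest located minimum, in free energy (low modes after Grimme, 1 atm) at ωB97M-V/def2-TZVP//B3LYP-D3(BJ)/def2-SVP in the gas phase. The standard state of a free energy for dissolved species is a fixed reference concentration of unit molarity for each species, where a gas is referred to a fixed pressure. On that standard state, the harmonic treatment yields a barrier of 43.5 kcal/mol above the reactant at its lowest located minimum, in free energy (harmonic, 1 M) at ωB97M-V/def2-TZVP//B3LYP-D3(BJ)/def2-SVP in the gas phase. The treatment after Grimme yields a barrier of 43.1 kcal/mol above the reactant at its lowest located minimum, in free energy (low modes after Grimme, 1 M) at ωB97M-V/def2-TZVP//B3LYP-D3(BJ)/def2-SVP in the gas phase.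

All of these barriers start from the reactant at its lowest located minimum. The minimum at the reactant end of the path is a starting point of its own, and from there the calculation finds a barrier of 44.7 kcal/mol above the minimum at the reactant end of the path, in electronic energy at ωB97M-V/def2-TZVP//B3LYP-D3(BJ)/def2-SVP in the gas phase.

Where does the step lead? The step has a reaction energy of -11.0 kcal/mol between the minima at the two ends of the path, in electronic energy at B3LYP-D3(BJ)/def2-SVP in the gas phase. It has a reaction energy of -12.1 kcal/mol between the minima at the two ends of the path, in electronic energy at ωB97M-V/def2-TZVP//B3LYP-D3(BJ)/def2-SVP in the gas phase.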